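The forecaster could see the drawn structures, the bonds that change, the level and the medium, but it could see no computed number. The reaction as drawn is `O=c1o[cH:6][cH:4][cH:2][c:5]1C(F)(F)F.c1coc([C:1]#[CH:7])c1>>O=C1O[C@H:6]2[CH:4]=[CH:2][C@:5]1(C(F)(F)F)[C:1](c1ccco1)=[CH:7]2`. As drawn, from left to right, this step is a Diels-Alder reaction of a 2-pyrone with an alkyne. Partner A is `O=c1o[cH:6][cH:4][cH:2][c:5]1C(F)(F)F`, which bears C2, C4, C5 and C6, and partner B is `[CH:7]#[C:1]c1ccco1`, which bears C1 and C7. In the ring of partner A, C5 carries the trifluoromethyl group and stands next to the carbonyl carbon, while C6 carries one hydrogen and stands next to the ring oxygen. C2 and C4 lie between these two carbons, and each carries one hydrogen. In partner B, C1 carries the furyl ring and C7 is the terminal alkyne carbon with its hydrogen. C5-C1 and C6-C7 are the two bonds that form, so the ring and the alkyne join into a bridged bicycle.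

The forecaster expected the two new bonds to form unevenly. C6-C7 should be the shorter one at the saddle point, because a terminal alkyne carbon with the larger orbital coefficient would meet a ring carbon bearing only hydrogen. C5-C1 was expected to stay longer, because the trifluoromethyl group and the furyl ring would come up against each other there. For the barrier, the forecaster argued that the pyrone ring would have to give up its delocalisation. Alkynes were expected to be poorer partners than alkenes, and the trifluoromethyl group was thought to add a cost at C5. The forecaster thought the carbonyl and trifluoromethyl groups would make the ring a good electron acceptor, and it thought the furyl alkyne would be a reasonable donor. The forecaster concluded that this matching would help somewhat. The forecaster argued that a strongly exothermic step should keep the transition state from being late. The forecaster concluded that the transition state would be central.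

Turning to the calculation, barriers are counted from the separated molecules; unless something else is named they are given in enthalpy, in the gas phase, at ωB97X-D/def2-TZVP//B3LYP-D3(BJ)/def2-SVP. Across the step as drawn, the calculation returns a -30.9 kcal/mol reaction energy in enthalpy between the separate, relaxed molecules of the two sides at ωB97X-D/def2-TZVP//B3LYP-D3(BJ)/def2-SVP in the gas phase. On the geometries optimised at B3LYP-D3(BJ)/def2-SVP, the saddle point's and those of the minima on both sides, the barrier in enthalpy above the separated molecules in the gas phase comes to 13.0 kcal/mol at B3LYP-D3(BJ)/def2-SVP, 11.6 kcal/mol at B3LYP-D3(BJ)/6-31G(d), 23.0 kcal/mol at ωB97M-V/def2-TZVP, 20.8 kcal/mol at ωB97X-D/6-311+G(d,p) and 23.2 kcal/mol at ωB97X-D/def2-TZVP. The blind forecast of 26.0 kcal/mol for the barrier in enthalpy above the separated molecules at ωB97X-D/def2-TZVP//B3LYP-D3(BJ)/def2-SVP in the gas phase came out 2.8 kcal/mol too high.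

Continuum solvent is the next question. Going from the gas phase to the SMD (solvation model based on density) continuum model of toluene at B3LYP-D3(BJ)/def2-SVP, in electronic energy, moves the barrier, counted from the separated molecules, by 0.3 kcal/mol, which counts as about the same. Going from the gas phase to the SMD (solvation model based on density) continuum model of acetonitrile at B3LYP-D3(BJ)/def2-SVP, in electronic energy, moves the barrier, counted from the separated molecules, by 0.3 kcal/mol, which counts as about the same.

Which pair of frontier orbitals lies closer? Partner B offers the HOMO of partner B at -6.2 eV at B3LYP-D3(BJ)/def2-SVP and partner A offers the LUMO of partner A at -2.5 eV at B3LYP-D3(BJ)/def2-SVP. The opposite pairing has the HOMO of partner A at -7.3 eV at B3LYP-D3(BJ)/def2-SVP and the LUMO of partner B at -0.9 eV at B3LYP-D3(BJ)/def2-SVP. The gap from the HOMO of partner B to the LUMO of partner A at B3LYP-D3(BJ)/def2-SVP, 3.7 eV, is smaller than the gap from the HOMO of partner A to the LUMO of partner B at B3LYP-D3(BJ)/def2-SVP, 6.4 eV.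

How far apart do the reacting carbons stand at the saddle point? The optimised structure has C5-C1 measuring 3.16 Å at the transition state. The forecast of 2.40 Å for C5-C1 came out 0.76 Å too short. The other new bond shows C6-C7 measuring 1.88 Å. The forecast of 2.15 Å for C6-C7 came out 0.27 Å too long. The finished bonds come to C5-C1 measuring 1.55 Å at the product end of the path and C6-C7 measuring 1.51 Å.

The electronic picture of the same structure comes next. Charges are IAO charges and bond orders are Wiberg bond orders in the IAO basis, at B3LYP-D3(BJ)/def2-SVP. Across the partners, partner B has given up 0.19 e of charge at the transition state, and partner A has taken up 0.19 e of charge at the transition state. The terminus bearing the trifluoromethyl group shows a charge of -0.13 e on C5 at the reactant end of the path and a charge of -0.17 e on C5 at the transition state. Within the ring the saddle point has a C2-C4 bond order of 1.43, a C5-C2 bond order of 1.43 and a C4-C6 bond order of 1.25. The alkyne unit shows a C1-C7 bond order of 2.30. The new bonds stand at a C5-C1 bond order of 0.09 and a C6-C7 bond order of 0.53. The path runs in two stages through a single transition state, with no minimum between them. C6-C7 is further along than C5-C1 at the transition state. C5-C1 has made 10% of its change in bond order at the transition state, and C6-C7 has made 53% of its change in bond order. The two forming bonds have made 31% of their change in bond order on average. The blind forecast that the transition state would be central does not hold: this is an early transition state.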